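The forecaster had the drawn structures, the bonds that change, the level and the medium in front of it, and it had no number from any calculation. The step as drawn is `CN(C)c1ccc([S@:6]([CH2:1][CH:4]=[CH2:2])=[O:7])cc1>>CN(C)c1ccc([S:6][O:7][CH2:2][CH:4]=[CH2:1])cc1`.

As drawn, from left to right, this step is a [2,3]-sigmatropic rearrangement of an allylic sulfoxide or selenoxide (the Mislow-Evans type).

What can be read off the drawing? On the left, S6 carries three things: the aryl ring with its para dimethylamino group, the oxygen O7, and the allyl chain through C1. Within that chain C1 is joined to C4 by a single bond, and C4 is joined to C2 by a double bond. On the right, S6 keeps the aryl ring and O7, while O7 now holds the chain through C2. So C2-O7 forms and C1-S6 breaks, C2-C4 drops to a single bond, C4-C1 rises to a double bond, and S6-O7 drops to a single bond. The reacting atoms S6, O7, C2, C4 and C1 make a ring of five atoms at the transition state.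

What should the aryl group do to the barrier? The forecaster reasoned that the para dimethylamino group would push electron density onto sulfur. That push should make C1-S6 less willing to break. The forecaster mistakenly reasoned that the push should also make O7 less eager to form its new bond, since the sulfur-oxygen unit would already be electron-rich; extra electron density in fact makes a sulfoxide oxygen more nucleophilic. The forecaster concluded that this aryl group would raise the barrier somewhat relative to a plain phenyl group. It guessed a figure for the barrier on this reasoning.

What should the two changing bonds look like at the top? The forecaster reasoned that C1-S6 would have to stretch before the new bond to C2 could be credible, and it guessed a length for each of the two bonds.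

Where on the path should the transition state lie? The forecaster judged that the cyclic array would be balanced and not lopsided, and it expected the transition state to lie in the middle.

How many stages does the path have? The path runs in one stage, and the saddle point carries a single imaginary frequency of 253i cm-1.

How high is the climb? What follows is free energy (low modes after Grimme, 1 M) at M06-2X/def2-TZVP on geometries from B3LYP-D3(BJ)/def2-SVP in the gas phase, with each barrier counted from the reactant at its lowest located minimum, wherever nothing else is named. On the height itself, level after level on the same structures (the saddle point and the minima on both sides, from B3LYP-D3(BJ)/def2-SVP), the barrier in free energy (low modes after Grimme, 1 M) above the reactant at its lowest located minimum in the gas phase reads 12.8 kcal/mol at B3LYP-D3(BJ)/def2-SVP, 22.3 kcal/mol at PBE0-D3(BJ)/def2-TZVP, 19.3 kcal/mol at ωB97X-D/def2-SVP, 26.0 kcal/mol at ωB97X-D/def2-TZVP and 24.7 kcal/mol at M06-2X/def2-TZVP. The blind forecast of 24.0 kcal/mol for the barrier in free energy (low modes after Grimme, 1 M) above the reactant at its lowest located minimum at M06-2X/def2-TZVP//B3LYP-D3(BJ)/def2-SVP in the gas phase proved 0.7 kcal/mol too low, which counts as a hit.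

Where does the step end? Reactant and product are related by a reaction energy of -1.1 kcal/mol in free energy (low modes after Grimme, 1 M) between the reactant and the product, each at its lowest located minimum at M06-2X/def2-TZVP//B3LYP-D3(BJ)/def2-SVP in the gas phase.

How long is the breaking bond at the top? It starts out as C1-S6 measuring 1.89 Å at the reactant end of the path. The optimised structure has C1-S6 measuring 2.50 Å at the transition state. The forecast of 2.35 Å for C1-S6 proved 0.15 Å too short, which counts as a hit.

And the forming bond? It ends as C2-O7 measuring 1.42 Å at the product end of the path. The saddle point geometry has C2-O7 measuring 2.12 Å at the transition state. The forecast of 2.05 Å for C2-O7 proved 0.07 Å too short, which counts as a hit.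

How does charge shift along the climb? By bond order is meant the Wiberg bond order in the IAO basis, by charge the IAO charge, at B3LYP-D3(BJ)/def2-SVP. The calculation sets 1.04 e on S6 at the reactant end of the path beside 0.70 e on S6 at the transition state. At the oxygen the pair is -0.88 e on O7 at the reactant end of the path and -0.70 e on O7 at the transition state.

Which atoms does the motion across the saddle point involve? C2-O7 makes up 73% of the stretching of the two forming and breaking bonds in the imaginary mode, and C1-S6 makes up 27% of the stretching of the two forming and breaking bonds in the imaginary mode.

What, finally, is the look of the transition state? The structure has C2-O7 with a bond order of 0.33 at the transition state and C1-S6 with a bond order of 0.34. Elsewhere in the ring stand C4-C1 with a bond order of 1.47, C2-C4 with a bond order of 1.49 and S6-O7 with a bond order of 1.17. C2-O7 stands at 33% of its change in bond order, and C1-S6 stands at 59% of its change in bond order. At the transition state, C2-O7 is less advanced than C1-S6. The pair runs with a synchronicity of 0.72 at the transition state. The two forming and breaking bonds have made 46% of their change in bond order on average at the transition state. The blind forecast that the transition state would be central holds: this is a central transition state. By experiment, the equilibrium between an allylic sulfoxide and its sulfenate usually lies on the side of the sulfoxide.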